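On seeing `CC(=O)OC[CH2:9][C:1](C)(C)[S@@:7](C)=[O:2]>>CC(=O)OC[CH:9]=[C:1](C)C.C[S:7][OH:2]` the forecaster thought of the sulfinyl oxygen O2 as the atom that reaches across for H9.

Reading the drawing for myself: S7 is bonded to C1, and C1 carries two methyl groups. S7 also carries a methyl group of its own and O2. H9 is bonded to C9, and the other carbon neighbour of C9 is a methylene that carries the ester oxygen. One bond forms and two break: H9-O2 forms, and H9-C9 and C1-S7 break. C9-C1 rises to a double bond, and S7-O2 drops to a single bond. On the right side stand the alkene and a small sulfur molecule in which S7 links its methyl group to O2, with the former H9 now on O2.

The step drawn here, read from left to right, is a sulfoxide syn elimination.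

The forecaster reasoned that carbocation-like character would develop at C1 and that the two methyl groups would stabilise it. It thought that the inductive pull of the ester oxygen would make H9 somewhat more acidic and easier to transfer to O2. The forecaster expected both effects to lower the barrier relative to a simple alkyl sulfoxide. It expected C1-S7 to be stretched substantially at the transition state. It expected H9-O2 to be already on its way to its final length in the product. The forecaster argued that the new double bond would be only partly formed at that point and that the leaving group would still be bound. It concluded that the transition state would be central.

Now the calculation, geometry to begin with. The sulfur bond comes up in this order: the path starts with C1-S7 measuring 1.91 Å at the reactant end of the path, and the transition state has C1-S7 measuring 2.48 Å at the transition state. The forecast of 2.30 Å for C1-S7 was 0.18 Å too short.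

On to the new bond to oxygen: the path ends with H9-O2 measuring 0.98 Å at the product end of the path, and the transition state has H9-O2 measuring 1.28 Å at the transition state. The forecast of 1.30 Å for H9-O2 was 0.02 Å too long, which counts as a hit.

For the bond that the hydrogen leaves, the path starts with H9-C9 measuring 1.11 Å at the reactant end of the path, and the transition state has H9-C9 measuring 1.33 Å at the transition state.

Next, bonding, and I want these numbers in one place for later. Charges are IAO charges and bond orders are Wiberg bond orders in the IAO basis, at B3LYP-D3(BJ)/def2-SVP. The optimised structure carries a bond order of 0.41 for H9-O2 at the transition state, a bond order of 0.47 for H9-C9 and a bond order of 0.37 for C1-S7. Between the two carbons of the alkene-to-be it has a bond order of 1.30 for C9-C1.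

How far along is the structure, then? H9-O2 stands at 48% of its change in bond order, H9-C9 stands at 50% of its change in bond order and C1-S7 stands at 54% of its change in bond order. On average the three forming and breaking bonds stand at 51% of their change in bond order, with a synchronicity of 0.97 at the transition state. The blind forecast that the transition state would be central holds: this is a central transition state. Along the path the bonds change in one stage.

Charges on the two atoms of the sulfinyl group are worth noting too. For sulfur the path starts with 1.00 e on S7 at the reactant end of the path and reaches 0.59 e on S7 at the transition state. For oxygen it starts with -0.88 e on O2 at the reactant end of the path and reaches -0.70 e on O2 at the transition state.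

Energies come at the end of these notes. For all of them, here the level is ωB97M-V/def2-TZVP//B3LYP-D3(BJ)/def2-SVP in the gas phase, energies are told in free energy (low modes after Grimme, 1 M) and a barrier is measured from the reactant at its lowest located minimum, save where something else is named. The balance of the whole step comes out as a reaction energy of 2.9 kcal/mol in free energy (low modes after Grimme, 1 M) between the separate, relaxed molecules of the two sides at ωB97M-V/def2-TZVP//B3LYP-D3(BJ)/def2-SVP in the gas phase.

Then the height of the climb, with every level side by side so that I can find them again: in the calculation, the barrier in free energy (low modes after Grimme, 1 M) above the reactant at its lowest located minimum in the gas phase, always with the saddle point and the minima on both sides as optimised at B3LYP-D3(BJ)/def2-SVP, comes to 17.3 kcal/mol at B3LYP-D3(BJ)/def2-SVP, 23.3 kcal/mol at B3LYP-D3(BJ)/def2-TZVP, 24.3 kcal/mol at ωB97X-D/6-311+G(d,p), 28.8 kcal/mol at ωB97X-D/def2-TZVP and 29.5 kcal/mol at ωB97M-V/def2-TZVP. The blind forecast of 28.0 kcal/mol for the barrier in free energy (low modes after Grimme, 1 M) above the reactant at its lowest located minimum at ωB97M-V/def2-TZVP//B3LYP-D3(BJ)/def2-SVP in the gas phase was 1.5 kcal/mol too low, which counts as a hit.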